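As drawn, `COCc1ccc(/[N:1]=[CH:2]/[C:5](C)=[N+:4]=[N-:7])cc1>>COCc1ccc(-[n:1]2[cH:2][c:5](C)[n:4][n:7]2)cc1` has a benzene ring on N1, with a methoxymethyl group para to that nitrogen, and a methyl group on C5. As drawn, from left to right, this step is a ring closure of an alpha-diazoimine to a 1,2,3-triazole. In the reactant the atoms N1, C2, C5, N4 and N7 make an open chain of five, with N1 and N7 at its two ends. N1 is the imine nitrogen: it is double-bonded to C2 and singly bonded to a carbon of the benzene ring. C2, the imine carbon, carries one hydrogen and is joined to C5 by a single bond. C5 is the carbon of the diazo group, with a double bond to N4 beside its methyl group. N4 carries the formal positive charge and is double-bonded to N7, the terminal nitrogen, which carries the formal negative charge. One bond forms, N1-N7, and it joins the two ends of the chain. N1-C2 and C5-N4 drop to single bonds, and C2-C5 gains double-bond character. The product holds a new five-membered ring of three adjacent nitrogen atoms and two carbon atoms, and it carries no formal charges: N1 now bears the benzene ring and is bonded to both C2 and N7, C2 bears its hydrogen, C5 its methyl group, and N7 has N1 and N4 as neighbours. The two barriers told here count from the minimum at the reactant end of the path; in this class one molecule passes through the saddle point; all at B3LYP-D3(BJ)/def2-SVP, geometries and harmonic frequencies too, as an ideal gas at 298.15 K and 1 atm. To the electronic barrier are added the changes in zero-point energy and thermal enthalpy and the entropy term, which is minus the temperature times the change in entropy. This step's barrier goes from 6.6 kcal/mol in electronic energy to 7.5 kcal/mol in free energy: by +0.9 kcal/mol. The entropy term alone comes to +1.8 kcal/mol: a single molecule keeps its translation and nearly all its rotation on the way to the saddle point. Counted over 38 of the class's steps, the correction has a median of +0.8 kcal/mol; the middle four fifths reach from +0.2 kcal/mol to +1.1 kcal/mol; the step told here lies inside that range. On a further step of the class add 0.8 kcal/mol to the electronic barrier and keep a margin of 0.6 kcal/mol: that held in at least four of five counted steps. Applied here the rule yields 7.4 kcal/mol, the calculation 7.5 kcal/mol; that leaves 0.1 kcal/mol, which is inside the margin.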